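In `C[CH2:9][OH:1].C1CC([N:7]=[CH2:5])C1>>C[CH:9]=[O:1].C1CC([NH:7][CH3:5])C1`, two bonds have to form, H9-C5 and H1-N7, and two have to break, H9-C9 and O1-H1. As drawn, from left to right, this step is an uncatalysed transfer of two hydrogens from an alcohol to an imine.

Read from the structures, H1 starts on O1 and ends on N7, while H9 starts on C9 and ends on C5. C9 carries a methyl group, and C5 is the methylene end of the imine. N7 is attached to a four-membered carbon ring, and no bond of that ring is among the four named above. On the alcohol side, C9-O1 rises to a double bond, which gives `CC=O`. On the imine side, C5-N7 drops to a single bond, which gives `CNC1CCC1`.

The saddle point and the minima on both sides were optimised at B3LYP-D3(BJ)/def2-SVP, and every other level used here is a single point on those structures. Three questions are open. How high is this saddle point at the level of its own optimisation? What barrier does each of the other levels assign to it? How far does each of those numbers stand from the value at the optimisation level?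

As to the energies, here the level is B3LYP-D3(BJ)/def2-SVP in the gas phase, energies are told in electronic energy and a barrier is measured from the separated molecules, save where something else is named. The calculation arrives at a 17.1 kcal/mol barrier above the separated molecules, in electronic energy at B3LYP-D3(BJ)/def2-SVP in the gas phase. A single point on the same structures yields a 25.7 kcal/mol barrier above the separated molecules, in electronic energy at M06-2X/6-31G(d)//B3LYP-D3(BJ)/def2-SVP in the gas phase. The next single point returns a 21.2 kcal/mol barrier above the separated molecules, in electronic energy at ωB97X-D/def2-SVP//B3LYP-D3(BJ)/def2-SVP in the gas phase. The remaining single point, with the same method name and another basis set, comes out at a 26.0 kcal/mol barrier above the separated molecules, in electronic energy at ωB97X-D/6-311+G(d,p)//B3LYP-D3(BJ)/def2-SVP in the gas phase.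

Now the energy of the whole step, from the two starting molecules to the two products. The optimisation level assigns it a -10.1 kcal/mol reaction energy between the separate, relaxed molecules of the two sides, in electronic energy at B3LYP-D3(BJ)/def2-SVP in the gas phase. The levels then follow in the same order, beginning with a -9.6 kcal/mol reaction energy between the separate, relaxed molecules of the two sides, in electronic energy at M06-2X/6-31G(d)//B3LYP-D3(BJ)/def2-SVP in the gas phase. Next stands a -11.3 kcal/mol reaction energy between the separate, relaxed molecules of the two sides, in electronic energy at ωB97X-D/def2-SVP//B3LYP-D3(BJ)/def2-SVP in the gas phase. The series closes with a -9.9 kcal/mol reaction energy between the separate, relaxed molecules of the two sides, in electronic energy at ωB97X-D/6-311+G(d,p)//B3LYP-D3(BJ)/def2-SVP in the gas phase.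

That leaves the distance of each barrier from the value at the optimisation level, taken in the same sequence. For the first single point, with B3LYP-D3(BJ)/def2-SVP as the reference, M06-2X/6-31G(d)//B3LYP-D3(BJ)/def2-SVP gives a barrier, counted from the separated molecules, that is 8.6 kcal/mol higher, in electronic energy in the gas phase. For the second, with B3LYP-D3(BJ)/def2-SVP as the reference, ωB97X-D/def2-SVP//B3LYP-D3(BJ)/def2-SVP gives a barrier, counted from the separated molecules, that is 4.1 kcal/mol higher, in electronic energy in the gas phase. For the third, with B3LYP-D3(BJ)/def2-SVP as the reference, ωB97X-D/6-311+G(d,p)//B3LYP-D3(BJ)/def2-SVP gives a barrier, counted from the separated molecules, that is 8.9 kcal/mol higher, in electronic energy in the gas phase.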